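`C/[CH:6]=[CH:9]/[CH:1]=[CH2:7].CN(C)C(=O)[CH:5]=[CH2:3]`

Look first at what sits on the reacting atoms. The diene is `[CH2:7]=[CH:1]/[CH:9]=[CH:6]/C` in all four members: C6 carries a methyl group, C7 is a bare methylene end, and C9 and C1 lie between them. Its partner is an alkene with a methylene end, C3, and a carbon, C5, that bears the group we vary. Here is the dimethylcarbamoyl member in full: `C/[CH:6]=[CH:9]/[CH:1]=[CH2:7].CN(C)C(=O)[CH:5]=[CH2:3]>>CN(C)C(=O)[C@@H:5]1[CH2:7][CH:1]=[CH:9][C@H:6](C)[CH2:3]1`. What happens in every member? C7-C5 forms, C6-C3 forms, C1-C9 rises to a double bond, C1-C7, C6-C9 and C3-C5 drop to single bonds, and the reacting atoms make a ring of six atoms at the transition state.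

What differs, then? Only the group on C5. The partners are `[CH2:3]=[CH:5]C(=O)N(C)C`, `[CH2:3]=[CH:5][N+](=O)[O-]`, `[CH2:3]=[CH:5]C=O` and `[CH2:3]=[CH:5]C(=O)OC`. Three of them attach a carbonyl carbon to C5, and that carbon carries the nitrogen of a dimethylamino group in the dimethylcarbamoyl member, a hydrogen in the formyl member and a methoxy oxygen in the methoxycarbonyl member. The nitro member stands apart: a nitrogen with a formal positive charge is bonded straight to C5.

What would you guess from these drawings alone? The forecaster reasoned that the barrier would follow how strongly the group on C5 would pull on the double bond between C5 and C3. The forecaster expected that the nitro member would have the lowest barrier, with a stronger pull on the alkene than any carbonyl could manage. The formyl member should come next, with no heteroatom to donate back into its carbonyl carbon. The methoxycarbonyl member should stand above that, because its oxygen would feed lone-pair density into the carbonyl. The forecaster reasoned that the dimethylcarbamoyl member would have the highest barrier, because its nitrogen would donate better than that oxygen.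

How high are the barriers, then? Unless something else is named, an energy here is an electronic energy at ωB97M-V/def2-TZVP on geometries from B3LYP-D3(BJ)/def2-SVP in the gas phase, and a barrier is counted from the separated molecules. Concerning the four barriers, the blind forecast that the barriers would rise in the order the nitro member, the formyl member, the methoxycarbonyl member and the dimethylcarbamoyl member holds as far as the calculation tells them apart: in rising order of the barrier in electronic energy above the separated molecules at ωB97M-V/def2-TZVP//B3LYP-D3(BJ)/def2-SVP in the gas phase: the nitro member, 15.2 kcal/mol; the formyl member, 17.0 kcal/mol, and the dimethylcarbamoyl member, 17.3 kcal/mol, and the methoxycarbonyl member, 17.3 kcal/mol, about the same. The spread across the members comes to a range of 2.1 kcal/mol between the lowest and the highest value of the barrier in electronic energy above the separated molecules at ωB97M-V/def2-TZVP//B3LYP-D3(BJ)/def2-SVP in the gas phase in the series.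

Which other quantity changes from member to member? Take the reaction energy. In rising order of the reaction energy in electronic energy between the separate, relaxed molecules of the two sides at ωB97M-V/def2-TZVP//B3LYP-D3(BJ)/def2-SVP in the gas phase: the nitro member, -49.7 kcal/mol; the dimethylcarbamoyl member, -46.0 kcal/mol, and the methoxycarbonyl member, -45.2 kcal/mol, about the same; the formyl member, -43.9 kcal/mol.

Now go to the saddle point. How long is each forming bond there? In rising order of the length of C7-C5 at the transition state: the methoxycarbonyl member, 2.37 Å, and the nitro member, 2.37 Å, and the dimethylcarbamoyl member, 2.38 Å, about the same; the formyl member, 2.46 Å. The other forming bond stands at C6-C3 at 2.15 Å at the transition state of the nitro member and C6-C3 at 2.14 Å at the transition state of the methoxycarbonyl member. In the two remaining members you meet C6-C3 at 2.12 Å at the transition state of the dimethylcarbamoyl member and C6-C3 at 2.09 Å at the transition state of the formyl member.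

How far have the bonds come by then? The bond orders are of Wiberg's kind, in the IAO basis, at B3LYP-D3(BJ)/def2-SVP. The transition state is early in all four members. Member by member, on average the two forming bonds stand at 33% of their change in bond order at the transition state of the nitro member, and on average the two forming bonds stand at 34% of their change in bond order at the transition state of the formyl member. In the same terms, on average the two forming bonds stand at 35% of their change in bond order at the transition state of the methoxycarbonyl member, and on average the two forming bonds stand at 37% of their change in bond order at the transition state of the dimethylcarbamoyl member.

One last question: how evenly do the two bonds change? In rising order of the synchronicity at the transition state: the formyl member, 0.72; the nitro member, 0.81, and the methoxycarbonyl member, 0.82, and the dimethylcarbamoyl member, 0.83, about the same. One member gets a remark of its own: at the transition state of the formyl member, C6-C3 is further along than C7-C5.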